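Question: how high is the barrier for the addition of `C=C[C:2]#[N+:1][O-:8]` to `[CH2:7]=[C:9](Cl)C=O`, and what does that number mean in each kind of energy?

Read the drawn structures to begin with. In the dipole, C2 carries a vinyl group and is triply bonded to N1, which bears the formal positive charge; O8 bears the negative one. In the alkene, C9 carries a chlorine atom and a formyl group, while C7 is an unsubstituted methylene end. C2-C9 forms and O8-C7 forms, so a five-membered ring closes, giving `C=C[C:2]1=[N:1][O:8][CH2:7][C@@:9]1(Cl)C=O`. C9-C7 drops to a single bond, and C2-N1 drops to a double bond.

The forecaster reasoned that the formyl group would pull the alkene's empty orbital down and give a good orbital pairing with the vinyl-bearing dipole. It expected the groups gathered on C9 to push the barrier up somewhat. The forecaster argued that trading two pi bonds for two sigma bonds should release much energy, and it thought that the lost conjugation of the formyl group with the alkene would take some of that back.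

Now a convention is needed: barriers are counted from the separated molecules; unless something else is named they are given in electronic energy, in the gas phase, at ωB97M-V/def2-TZVP//B3LYP-D3(BJ)/def2-SVP. For this saddle point the calculation finds an 11.3 kcal/mol barrier in electronic energy above the separated molecules at ωB97M-V/def2-TZVP//B3LYP-D3(BJ)/def2-SVP in the gas phase. The blind forecast of 12.0 kcal/mol for the barrier in electronic energy above the separated molecules at ωB97M-V/def2-TZVP//B3LYP-D3(BJ)/def2-SVP in the gas phase lies 0.7 kcal/mol over the calculated value and counts as a hit. Turning to the energy of the whole step: the blind forecast of -40.0 kcal/mol for the reaction energy in electronic energy between the separate, relaxed molecules of the two sides at ωB97M-V/def2-TZVP//B3LYP-D3(BJ)/def2-SVP in the gas phase lies 5.2 kcal/mol over the calculated value.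

The same saddle point carries other numbers as well. With the vibrational ground level included, one obtains a 12.3 kcal/mol barrier in electronic energy with zero-point energy above the separated molecules at ωB97M-V/def2-TZVP//B3LYP-D3(BJ)/def2-SVP in the gas phase. The enthalpy of activation is the difference in enthalpy between the saddle point and the starting molecules, that is, the electronic energy with zero-point and thermal terms added on both sides. Here going from electronic energy to enthalpy at B3LYP-D3(BJ)/def2-SVP in the gas phase moves the barrier, counted from the separated molecules, by 0.4 kcal/mol, which counts as about the same. The next kind is the free energy, and going from electronic energy to free energy (harmonic, 1 atm) at B3LYP-D3(BJ)/def2-SVP in the gas phase raises the barrier, counted from the separated molecules, by 13.8 kcal/mol. The result is a 25.1 kcal/mol barrier in free energy (harmonic, 1 atm) above the separated molecules at ωB97M-V/def2-TZVP//B3LYP-D3(BJ)/def2-SVP in the gas phase. Treating the low modes differently leads to a 25.6 kcal/mol barrier in free energy (low modes after Grimme, 1 atm) above the separated molecules at ωB97M-V/def2-TZVP//B3LYP-D3(BJ)/def2-SVP in the gas phase. Changing the standard state as well leaves a 23.7 kcal/mol barrier in free energy (low modes after Grimme, 1 M) above the separated molecules at ωB97M-V/def2-TZVP//B3LYP-D3(BJ)/def2-SVP in the gas phase.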